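Let us start with what the forecaster has in front of it: the structures, the bonds that change, and the level and medium that were asked about. It sees no number of the calculation: no length, no energy, no bond order. We put the same drawing on the board: `CCOC(=O)[C@@H]1[C@@H](C)[C@@H:8]2[CH:2]=[CH:4][C@H:1]1[C:6](=O)[O:3]2>>O=[C:6]=[O:3].CCOC(=O)[C@@H]1[C@@H](C)[CH:8]=[CH:2][CH:4]=[CH:1]1`. As drawn, from left to right, this step is a retro-Diels-Alder loss of carbon dioxide from the bicyclic adduct of a 2-pyrone and an alkene.

Now we read the drawing slowly. The reactant holds a six-membered carbocycle. That ring carries a methyl group and an ethyl ester group on neighbouring carbons. A lactone bridge spans the ring: C1 is joined to the carbonyl carbon C6, C6 to O3, and O3 to C8. C2 and C4 carry the ring's one double bond. Two bonds break, C1-C6 and C8-O3, and the bridge leaves as carbon dioxide. On the right of the arrow, C1-C4 and C2-C8 rise to double bonds, C4-C2 drops to a single bond, and O3-C6 rises to a double bond.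

What should a mind do with this, holding only the drawing? The forecaster judged C8-O3 to be the weaker of the two breaking bonds. It expected C8-O3 to stretch further than C1-C6 at the transition state. The forecaster pictured both bonds stretched past their equilibrium lengths and not yet severed. It concluded that the transition state should be neither very early nor very late. The forecaster assumed that this step would need moderate heating, and it judged the height of the barrier from that.

Now we turn to the calculation, and we need one convention on the board. Unless something else is named, an energy here is an enthalpy at B3LYP-D3(BJ)/def2-TZVP on geometries from B3LYP-D3(BJ)/def2-SVP in the gas phase, and a barrier is counted from the reactant at its lowest located minimum. For the climb from the reactant to the saddle point, the calculation gives a barrier in enthalpy above the reactant at its lowest located minimum at B3LYP-D3(BJ)/def2-TZVP//B3LYP-D3(BJ)/def2-SVP in the gas phase that comes to 26.8 kcal/mol. The blind forecast of 27.0 kcal/mol for the barrier in enthalpy above the reactant at its lowest located minimum at B3LYP-D3(BJ)/def2-TZVP//B3LYP-D3(BJ)/def2-SVP in the gas phase came out 0.2 kcal/mol too high, which counts as a hit. Across the whole step, the computed balance is a reaction energy of -11.0 kcal/mol in enthalpy between the separate, relaxed molecules of the two sides at B3LYP-D3(BJ)/def2-TZVP//B3LYP-D3(BJ)/def2-SVP in the gas phase.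

Next we take the two breaking bonds along the path. The computed structures have C1-C6 at 1.53 Å at the reactant end of the path and then C1-C6 at 1.78 Å at the transition state. The forecast of 2.15 Å for C1-C6 came out 0.37 Å too long. For the carbon-oxygen bond we write down C8-O3 at 1.45 Å at the reactant end of the path and then C8-O3 at 2.23 Å at the transition state. The forecast of 2.28 Å for C8-O3 came out 0.05 Å too long, which counts as a hit.

Lengths are one measure, and we want a second one beside them. By bond order is meant the Wiberg bond order in the IAO basis, by charge the IAO charge, at B3LYP-D3(BJ)/def2-SVP. At the saddle point, the bond order of C8-O3 at the transition state, 0.25, is smaller than that of C1-C6, 0.59. On the side of the new double bonds, the optimised structure has a C1-C4 bond order of 1.26 at the transition state, a C2-C8 bond order of 1.43 and an O3-C6 bond order of 1.52. Beside them stands a C4-C2 bond order of 1.46.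

How does the whole change run? The path runs in one stage, and along the path C8-O3 changes before C1-C6. On the scale of each bond's own change, C1-C6 stands at 37% of its change in bond order at the transition state, while C8-O3 stands at 73% of its change in bond order. The two breaking bonds have made 55% of their change in bond order on average, and the calculation has a synchronicity of 0.67 at the transition state. The blind forecast that the transition state would be central holds: the saddle point is central. For steps of this kind the more reliable ωB97M-V/def2-TZVP puts the barrier about 9 kcal/mol higher than B3LYP-D3(BJ)/def2-TZVP does. ωB97M-V/def2-TZVP also gives this step a reaction energy of -3.2 kcal/mol in enthalpy.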